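We begin at the reactant end of the path, with both molecules drawn whole on the board: `C[Se:4]c1ncco1.C[C:9](=[O:8])[O:7][OH:2]>>C[Se@:4](c1ncco1)=[O:2].C[C:9]([OH:8])=[O:7]`. As drawn, from left to right, this step is an oxidation of a selenide to the selenoxide by a peracid.

Let us read the left side atom by atom. The selenide carries a methyl group and a five-membered ring. Its selenium, Se4, is bonded to two carbons and holds no oxygen. In the peracid, H2 stands on O2, O2 is bonded to O7, O7 is bonded to C9, and C9 carries O8 as its carbonyl oxygen. Now the right side. Se4 holds O2, the former H2 stands on O8, and O7 is the carbonyl oxygen on C9. So Se4-O2 and H2-O8 must form, and O2-H2 and O2-O7 must break. C9-O8 drops to a single bond, and O7-C9 rises to a double bond. O2 stands in three of the four bonds that form or break.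

Before we put numbers on the board, we fix our terms. The level is B3LYP-D3(BJ)/def2-SVP in the gas phase and the energies are given in electronic energy, unless something else is named; a barrier is counted from the complex of the two partners. Charges are IAO charges and bond orders are Wiberg bond orders in the IAO basis.

Our path runs through these four bonds. Where on it does the transition state stand? The transition state comes at 46% of the stretch of the path in which the bonds change. We look there at the three bonds of O2, namely Se4-O2, O2-O7 and O2-H2, and at H2-O8. 46% into the stretch of the path in which the bonds change, the electronic energy at B3LYP-D3(BJ)/def2-SVP in the gas phase stands at 16.5 kcal/mol above the complex of the two partners; Se4-O2 is 2.18 Å long (bond order 0.46), H2-O8 is 1.64 Å long (0.15), O2-H2 is 1.01 Å long (0.71), O2-O7 is 1.85 Å long (0.49). Which of O2-O7 and H2-O8 has come further at the transition state? O2-O7 is further along than H2-O8 at the transition state. And between Se4-O2 and O2-H2? At the transition state, Se4-O2 is further along than O2-H2. How far have the four bonds come at the transition state? The four forming and breaking bonds have made 28% of their change in bond order at the transition state, on average: by that measure (under 40% early, over 60% late) it is early; where it lies on the way, in per cent of the stretch, is another measure.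

The saddle point also gives us the height of the climb. The climb comes out as a 16.5 kcal/mol barrier in electronic energy above the complex of the two partners at B3LYP-D3(BJ)/def2-SVP in the gas phase. Beside it stands a 24.7 kcal/mol barrier in electronic energy above the complex of the two partners at ωB97M-V/def2-TZVP//B3LYP-D3(BJ)/def2-SVP in the gas phase.

Now the sequence along the whole stretch. Do the bonds change together or one after the other? Along the path H2-O8 lags behind O2-O7, and along the path O2-H2 lags behind Se4-O2. Along the path the bonds change in one stage. For the two bonds at H2, along the path H2-O8 and O2-H2 change together. On the stretch itself, O2-O7 is half changed at 46% of the stretch of the path in which the bonds change, Se4-O2 is half changed at 57% of that stretch, and H2-O8 is half changed at 88% of that stretch.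

We now turn to H2 and its two bonds, O2-H2 and H2-O8. 100% into the stretch of the path in which the bonds change, the electronic energy at B3LYP-D3(BJ)/def2-SVP in the gas phase stands at 4.2 kcal/mol below the complex of the two partners; Se4-O2 is 1.78 Å long (bond order 1.04), H2-O8 is 1.03 Å long (0.65), O2-H2 is 1.52 Å long (0.21), O2-O7 is 2.30 Å long (0.05). The point at 100% of that stretch is not the path's end: its energy stands 26.4 kcal/mol above the minimum at the product end of the path. The step has a -30.6 kcal/mol reaction energy in electronic energy between the minima at the two ends of the path at B3LYP-D3(BJ)/def2-SVP in the gas phase.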